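How high is the barrier of the step `[BH3-:9][NH3+:1].COC/[CH:8]=[N:2]/c1ccccc1>>[BH2:9][NH2:1].COC[CH2:8][NH:2]c1ccccc1`, and how far does the figure differ from one calculation to another?

Let us start with the bonds that have to be made and broken. Two bonds form, H1-N2 and H9-C8, and two break, H1-N1 and B9-H9. Now take the left side of the arrow slowly, one partner at a time. In the boron compound, N1 is bonded to B9, and each of these two atoms carries three hydrogens. H1 is one of the three on N1, and H9 is one of the three on B9. As drawn, N1 bears a formal positive charge and B9 a formal negative one. The other partner is an imine, and C8-N2 is its double bond. C8 carries one hydrogen and a methoxymethyl group, while N2 carries a phenyl ring and no hydrogen. These two groups stand on opposite sides of the double bond.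

Next, follow the two hydrogens. H1 leaves N1 and settles on N2, which now has a hydrogen of its own. H9 leaves B9 and settles on C8, which then carries two hydrogens. C8-N2 drops to a single bond, and the imine has become the secondary amine on the right of the arrow, with the phenyl ring still on N2 and the methoxymethyl group still on C8. The other product has two hydrogens on N1 and two on B9, with N1 and B9 still bonded to each other and both neutral as drawn. All of these changes belong to one step, so there is one saddle point to ask about. How high does it stand?

Each number in a solvent rests on single points at the gas-phase geometries, in electronic energy at B3LYP-D3(BJ)/def2-SVP, and is set against the gas phase; the barrier is counted from the complex of the two partners; up to 0.5 kcal/mol counts as about the same.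

For the passage of H1 and H9 the calculation finds a barrier of 14.9 kcal/mol in the gas phase.

In the conductor-like model acetonitrile raises the barrier by 3.6 kcal/mol and toluene raises it by 2.0 kcal/mol.

In SMD acetonitrile raises the barrier by 4.5 kcal/mol and toluene raises it by 2.4 kcal/mol.

The two continuum models part most for acetonitrile: SMD gives a barrier 0.9 kcal/mol higher than the conductor-like model.

The charges are IAO charges.

The named atoms are N1 and B9 of the boron compound, the hydrogens H1 and H9 that they hand over, and N2 and C8 of the imine: H1-N1 and B9-H9 break, H1-N2 and H9-C8 form, and C8-N2 drops to a single bond.

At the transition state the named atoms bear about as much charge, signs aside, as at the reactant end of the path.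

Of every 100 steps computed alike whose named atoms bear about as much charge, signs aside, at the transition state, acetonitrile in the conductor-like model lowers the barrier in 46, leaves it about the same in 36 and raises it in 18: this step is one of the 18 with the higher barrier; in SMD acetonitrile raises this step's barrier.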